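`Cl[C:5](/[CH:8]=[CH:7]/COC[CH:3]=[CH2:6])=[CH2:1]`

Two bonds have to be made, C7-C3 and C1-C6, in `Cl[C:5](/[CH:8]=[CH:7]/COC[CH:3]=[CH2:6])=[CH2:1]>>Cl[C:5]1=[CH:8][C@H:7]2COC[C@H:3]2[CH2:6][CH2:1]1`, and none has to be broken outright. C3-C6 drops to a single bond, as do C7-C8 and C5-C1, while C8-C5 rises to a double bond. The chlorine stays on C5. C7 and C3 are linked through a tether of two methylene groups and the oxygen, so closing C7-C3 makes a five-membered ring, and closing C1-C6 as well makes a six-membered carbon ring fused to it.

The step drawn here, read from left to right, is an intramolecular Diels-Alder reaction.

The saddle point and the minima on both sides were optimised at B3LYP-D3(BJ)/def2-SVP, and the ring fusion at that saddle point is cis. Every other level discussed here is a single-point energy on those same geometries. Two questions are open for this one step. How high is the barrier at each level, and what is the reaction energy? How far does each barrier lie from the one at the geometry's own level?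

In what follows, energies are given in electronic energy at B3LYP-D3(BJ)/def2-SVP in the gas phase and a barrier is counted from the reactant at its lowest located minimum, unless something else is named. The calculation gives a barrier that comes to 21.8 kcal/mol above the reactant at its lowest located minimum, in electronic energy at B3LYP-D3(BJ)/def2-SVP in the gas phase. The first single point yields a barrier that comes to 19.9 kcal/mol above the reactant at its lowest located minimum, in electronic energy at PBE0-D3(BJ)/def2-SVP//B3LYP-D3(BJ)/def2-SVP in the gas phase. The second yields a barrier that comes to 25.8 kcal/mol above the reactant at its lowest located minimum, in electronic energy at M06-2X/def2-TZVP//B3LYP-D3(BJ)/def2-SVP in the gas phase. The third brings a barrier that comes to 26.5 kcal/mol above the reactant at its lowest located minimum, in electronic energy at ωB97X-D/def2-TZVP//B3LYP-D3(BJ)/def2-SVP in the gas phase.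

Now the reaction energies, taken in the same order of levels. On the optimised geometries themselves there is a reaction energy that comes to -37.6 kcal/mol between the reactant and the product, each at its lowest located minimum, in electronic energy at B3LYP-D3(BJ)/def2-SVP in the gas phase. The first single point yields a reaction energy that comes to -48.1 kcal/mol between the reactant and the product, each at its lowest located minimum, in electronic energy at PBE0-D3(BJ)/def2-SVP//B3LYP-D3(BJ)/def2-SVP in the gas phase. The second yields a reaction energy that comes to -37.9 kcal/mol between the reactant and the product, each at its lowest located minimum, in electronic energy at M06-2X/def2-TZVP//B3LYP-D3(BJ)/def2-SVP in the gas phase. The third brings a reaction energy that comes to -41.4 kcal/mol between the reactant and the product, each at its lowest located minimum, in electronic energy at ωB97X-D/def2-TZVP//B3LYP-D3(BJ)/def2-SVP in the gas phase.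

That leaves the second question, on the barriers, again in the same order of levels. With B3LYP-D3(BJ)/def2-SVP as the reference, PBE0-D3(BJ)/def2-SVP//B3LYP-D3(BJ)/def2-SVP gives a barrier, counted from the reactant at its lowest located minimum, that is 1.9 kcal/mol lower, in electronic energy in the gas phase. Next, with B3LYP-D3(BJ)/def2-SVP as the reference, M06-2X/def2-TZVP//B3LYP-D3(BJ)/def2-SVP gives a barrier, counted from the reactant at its lowest located minimum, that is 4.0 kcal/mol higher, in electronic energy in the gas phase. Finally, with B3LYP-D3(BJ)/def2-SVP as the reference, ωB97X-D/def2-TZVP//B3LYP-D3(BJ)/def2-SVP gives a barrier, counted from the reactant at its lowest located minimum, that is 4.7 kcal/mol higher, in electronic energy in the gas phase.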